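`C[c:4]1[n:3][n:9][cH:1][n:7][n:11]1.CC[C:5]#[C:2]C>>CC[C:5]1=[C:2](C)[C@@:4]2(C)[N:3]=[N:9][C@@H:1]1[N:7]=[N:11]2`

`C[c:4]1[n:3][n:9][cH:1][n:7][n:11]1.C[C:2]#[C:5]C(F)(F)F>>C[C@:4]12[N:3]=[N:9][C@H:1]([N:7]=[N:11]1)[C:5](C(F)(F)F)=[C:2]2C`

One class holds both reactions shown: taken from left to right as drawn, either one is a Diels-Alder reaction of an azine with an alkyne.

Both the ethyl member and the trifluoromethyl member start from the same six-membered ring of four nitrogens and two carbons, and both have an alkyne beside it on the left-hand side. In the ring, C4 carries a methyl group and C1 a hydrogen. The alkyne is C2 and C5, with a methyl group on C2. On the right-hand side of each reaction there is one molecule, a cage in which C4 and C1 are linked by three bridges of two atoms each: C2 and C5, N3 and N9, N7 and N11. Two new bonds stand there that the left-hand side lacks: C4-C2 forms and C1-C5 forms. No bond is lost outright. C2-C5 drops from a triple to a double bond; C4-N3, C4-N11, N9-C1 and N7-C1 each drop to a single bond; N3-N9 and N11-N7 each rise to a double bond. The one changed group sits on C5: an ethyl group in the ethyl member, a trifluoromethyl group in the trifluoromethyl member. On both sides it is bonded directly to C5, an atom whose bonds change, and on the right-hand side C5 is also bonded to C1.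

Both reaction energies are defined alike: the difference between the separate, relaxed molecules of the two sides, with the left-hand side subtracted; the four reaction energies are computed at B3LYP-D3(BJ)/def2-SVP for the gas phase; structures are not part of the comparison: reactants and products are those of B3LYP-D3(BJ)/def2-SVP, and so are the harmonic frequencies; reaction energies are ranked with their signs, the more negative being the lower, and not ranked at 1.0 kcal/mol or less apart; each free energy is that of ideal gases at 1 atm and 298.15 K; a product that is one molecule has less free motion than the two reactants had, and only the free energy counts that loss of entropy. Taken in electronic energy, the reaction energy is -37.5 kcal/mol in the ethyl member's case and -41.4 kcal/mol in the trifluoromethyl member's; the two differ by 3.9 kcal/mol, with the trifluoromethyl member the lower. The ethyl member has a reaction energy of -17.9 kcal/mol in free energy, the trifluoromethyl member one of -23.3 kcal/mol; the trifluoromethyl member's reaction energy is the lower of the two, by 5.4 kcal/mol. Subtracting the ethyl member's reaction energy from the trifluoromethyl member's gives the energy of a formal exchange: the trifluoromethyl member's reaction forwards, the ethyl member's backwards. The ethyl member's reaction energy shifts by +19.6 kcal/mol between electronic energy and free energy; the trifluoromethyl member's shifts by +18.1 kcal/mol: the difference goes from -3.9 kcal/mol to -5.4 kcal/mol, a change of 1.5 kcal/mol. From 84 reactions of this class 100 pairs were formed and counted: the median shift of a reaction energy is 16.9 kcal/mol in size, the median change of a difference 1.0 kcal/mol; eight in ten differences change by 1.6 kcal/mol or less; of 82 pairs with a lower member in electronic energy, that member is still the lower in free energy in 77, the other one in none, and the call is too close in 5; the pairs counted for the class include this pair. Given a further pair from this class, the difference in electronic energy is kept as the estimate in free energy, with 1.6 kcal/mol either way covering eight cases out of ten; the ranking is kept in 77 of 82 ranked pairs; for a single reaction energy the median shift is 16.9 kcal/mol: at least twice a difference's 1.0 kcal/mol; the accuracy of the harmonic treatment is not what these counts test. The rule, applied to this pair, misses by 1.5 kcal/mol, within the 1.6 kcal/mol allowed; the ranking is the same both times: the trifluoromethyl member lies lower in electronic energy and in free energy.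

How often such an estimate holds was counted on some computed cases of the class; for further cases it may hold less often.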